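`C/[CH:1]=[CH:2]/[CH2:8][SiH2:4]c1cccnc1`

Si4-C1 is the bond to make and Si4-C8 the bond to break in `C/[CH:1]=[CH:2]/[CH2:8][SiH2:4]c1cccnc1>>C[C@@H:1]([CH:2]=[CH2:8])[SiH2:4]c1cccnc1`. As drawn, from left to right, this step is a 1,3-silyl shift of an allylsilane.

The starting molecule is an open carbon chain attached to a silicon atom. Reading from the left, a methyl group sits on C1. C1 carries one hydrogen and is double-bonded to C2. C2 also carries one hydrogen and is single-bonded to C8, a methylene carbon attached to Si4. The methyl group and C8 are drawn trans across the C1-C2 double bond. Si4 has four substituents: C8, two hydrogens and a carbon of a six-membered pyridine ring. One other ring carbon separates that silicon-bearing ring carbon from the ring nitrogen. The ring, the methyl group and the two hydrogens on Si4 stand unchanged on both sides of the arrow.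

The change sits in the three carbons C1, C2 and C8 and in their link to silicon. Si4 starts on C8, one end of this three-carbon unit, and appears on C1, the other end. Si4-C8 breaks and Si4-C1 forms. Within the carbon unit, C8-C2 rises to a double bond and C2-C1 drops to a single bond.

In the product, C8 is the methylene end of a new vinyl group. C1 now bears four different groups: one hydrogen, the methyl group, that vinyl group through C2, and Si4. C1 is a stereocentre, drawn as one enantiomer.

In this class one molecule passes through the saddle point; level, geometries and harmonic frequencies: B3LYP-D3(BJ)/def2-SVP, gas phase; both barriers count from the reactant at its lowest located minimum. Added here is the change in zero-point energy, the energy that a molecule's vibrations keep even at absolute zero. The barrier goes from 49.0 kcal/mol in electronic energy to 48.0 kcal/mol with zero-point energy: by -1.0 kcal/mol. 145 reactions counted for the class: a median correction of -1.1 kcal/mol, four in five between -1.3 kcal/mol and -0.9 kcal/mol. Among these reactions a correction of -1.1 kcal/mol brought the electronic barrier to the one with zero-point energy, within a margin of 0.2 kcal/mol, in at least four cases in five. Here: 49.0 kcal/mol less 1.1 kcal/mol leaves 47.9 kcal/mol, against 48.0 kcal/mol computed: 0.1 kcal/mol apart, inside the margin.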